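In `CC(=O)O[C@@:2](C)([CH2:3][CH:9]=[CH2:1])[CH:4]=[CH2:8]` the carbon C2 bears four different groups: a methyl group, the oxygen of the acetate ester, a vinyl group made of C4 and C8, and an allyl group made of C3, C9 and C1. The two terminal alkene carbons, C1 and C8, stand at the ends of a chain of six carbons that runs through C2 and C3. On the way to `CC(=O)O/[C:2](C)=[CH:4]\[CH2:8][CH2:1][CH:9]=[CH2:3]` the bond C1-C8 forms and the bond C3-C2 breaks. C9-C3 rises to a double bond, and so does C2-C4. C1-C9 drops to a single bond, and C4-C8 likewise. In the product the acetate oxygen and the methyl group stand on an alkene carbon, while the other alkene remains terminal. The reacting atoms form a ring of six atoms at the saddle point, in a chair shape.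

The forecaster reasoned that the oxygen on C2 would stabilise whatever radical or cationic character grows at that carbon as its bond to C3 loosens. It reasoned that an acyloxy oxygen should be a weak donor, so that the barrier would come out only somewhat below that of an unsubstituted diene of this kind. For the reaction energy the forecaster argued that exchanging a fully substituted saturated carbon and two terminal alkenes for a trisubstituted alkene bearing oxygen should release energy clearly.

A convention is needed for the energies: the level is ωB97M-V/def2-TZVP//B3LYP-D3(BJ)/def2-SVP in the gas phase and the energies are given in electronic energy, unless something else is named; a barrier is counted from the reactant at its lowest located minimum. For the chair saddle point the calculation gives a barrier in electronic energy above the reactant at its lowest located minimum at ωB97M-V/def2-TZVP//B3LYP-D3(BJ)/def2-SVP in the gas phase that comes to 39.5 kcal/mol. On the height of this climb, the blind forecast of 30.0 kcal/mol for the barrier in electronic energy above the reactant at its lowest located minimum at ωB97M-V/def2-TZVP//B3LYP-D3(BJ)/def2-SVP in the gas phase lies 9.5 kcal/mol under the calculated value. The two sides of the rearrangement are separated by a reaction energy of -1.9 kcal/mol in electronic energy between the separate, relaxed molecules of the two sides at ωB97M-V/def2-TZVP//B3LYP-D3(BJ)/def2-SVP in the gas phase. The blind forecast of -10.0 kcal/mol for the reaction energy in electronic energy between the separate, relaxed molecules of the two sides at ωB97M-V/def2-TZVP//B3LYP-D3(BJ)/def2-SVP in the gas phase lies 8.1 kcal/mol under the calculated value.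

One saddle point carries several such numbers once the same geometries are evaluated by other methods: the barrier in electronic energy above the reactant at its lowest located minimum in the gas phase, always with the saddle point and the minima on both sides as optimised at B3LYP-D3(BJ)/def2-SVP, comes to 32.4 kcal/mol at B3LYP-D3(BJ)/def2-SVP, 32.0 kcal/mol at B3LYP-D3(BJ)/6-31G(d), 39.2 kcal/mol at ωB97X-D/6-311+G(d,p), 39.1 kcal/mol at ωB97X-D/def2-TZVP and 39.5 kcal/mol at ωB97M-V/def2-TZVP. Each can be set against the method of the geometry itself. With the other small basis, going from B3LYP-D3(BJ)/def2-SVP to B3LYP-D3(BJ)/6-31G(d)//B3LYP-D3(BJ)/def2-SVP, in electronic energy in the gas phase, moves the barrier, counted from the reactant at its lowest located minimum, by 0.4 kcal/mol, which counts as about the same. With a different functional, going from B3LYP-D3(BJ)/def2-SVP to ωB97X-D/6-311+G(d,p)//B3LYP-D3(BJ)/def2-SVP, in electronic energy in the gas phase, raises the barrier, counted from the reactant at its lowest located minimum, by 6.8 kcal/mol. Finally, going from B3LYP-D3(BJ)/def2-SVP to ωB97X-D/def2-TZVP//B3LYP-D3(BJ)/def2-SVP, in electronic energy in the gas phase, raises the barrier, counted from the reactant at its lowest located minimum, by 6.8 kcal/mol.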